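Let us put the step on the board and read it slowly: `C=C(C(=O)C(F)(F)F)/[CH:3]=[CH:6]\[CH:2]=[CH:1]/[CH3:5]>>C=C(C(=O)C(F)(F)F)[CH2:3]/[CH:6]=[CH:2]\[CH:1]=[CH2:5]`. The forecaster thought of C5 and C3 as the two ends of one chain running through C1, C2 and C6. The forecaster reasoned that H5 would travel between those ends through a cyclic transition state while the double bonds moved one position along the chain. The step drawn here, read from left to right, is a [1,5]-sigmatropic hydrogen shift.

We trace the drawing ourselves. On the left C5 is a methyl carbon joined to C1, and C3 is a doubly bonded carbon joined to the carbon that bears the methylene end and the trifluoromethyl ketone. On the right C5 is a methylene end and C3 is a saturated carbon with the former H5 on it. The bond H5-C3 forms and H5-C5 breaks. C5-C1 and C2-C6 each rise to a double bond, while C1-C2 and C6-C3 each drop to a single bond.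

What would all of this cost? The forecaster reasoned that the reactant would enjoy one long conjugated array running through C3 into the enone and its ketone. It reasoned that saturating C3 would cut the diene off from that array, and it expected the step to be uphill for that reason. It judged that the electron-poor enone on C3 would help the shift a little as an acceptor of H5. The forecaster argued that the main cost should be the partial loss of pi bonding in the cyclic transition state. It expected a barrier slightly above that of a degenerate shift of the same kind because the step should be endothermic.

The geometry would come from the same reasoning. The forecaster inferred from an uphill step that the transition state would resemble the product. It expected the forming H5-C3 bond to be shorter than the breaking H5-C5 bond at that point. Both should be stretched well beyond a normal carbon-hydrogen bond and should still be unbroken. The forecaster concluded that the transition state would be late.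

Now we turn to the calculation. The saddle point it locates has a single imaginary frequency of 1517i cm-1, and the path has a single stage. For the energies we write up, unless something else is named, an energy here is an electronic energy at PBE0-D3(BJ)/def2-SVP on geometries from B3LYP-D3(BJ)/def2-SVP in the gas phase and a barrier is counted from the minimum at the reactant end of the path. How high is the climb? The calculation gives a barrier of 32.6 kcal/mol at PBE0-D3(BJ)/def2-SVP//B3LYP-D3(BJ)/def2-SVP in the gas phase, in electronic energy, above the minimum at the reactant end of the path. The blind forecast of 35.0 kcal/mol for the barrier in electronic energy above the minimum at the reactant end of the path at PBE0-D3(BJ)/def2-SVP//B3LYP-D3(BJ)/def2-SVP in the gas phase proved 2.4 kcal/mol too high. Next comes a reaction energy of 3.0 kcal/mol at PBE0-D3(BJ)/def2-SVP//B3LYP-D3(BJ)/def2-SVP in the gas phase, in electronic energy, between the minima at the two ends of the path.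

Let us follow the hydrogen itself. On the breaking side the optimised structures have an H5-C5 distance of 1.10 Å at the reactant end of the path and an H5-C5 distance of 1.43 Å at the transition state. For that distance, the forecast of 1.50 Å for H5-C5 proved 0.07 Å too long, which counts as a hit. The forming side has an H5-C3 distance of 1.10 Å at the product end of the path and an H5-C3 distance of 1.46 Å at the transition state. The forecast of 1.40 Å for H5-C3 proved 0.06 Å too short, which counts as a hit.

We can now ask about the bonding at the saddle point, and for that purpose by bond order is meant the Wiberg bond order in the IAO basis, by charge the IAO charge, at B3LYP-D3(BJ)/def2-SVP. Around the hydrogen we write an H5-C3 bond order of 0.43 at the transition state and an H5-C5 bond order of 0.46. The links drawn single on the left carry a C5-C1 bond order of 1.43 and a C2-C6 bond order of 1.52. The links drawn double on the left carry a C1-C2 bond order of 1.39 and a C6-C3 bond order of 1.30.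

The charges go on the board in pairs. The carbon giving up H5 has -0.39 e on C5 at the reactant end of the path and -0.34 e on C5 at the transition state. The carbon receiving it has -0.15 e on C3 at the reactant end of the path and -0.21 e on C3 at the transition state. The hydrogen in transit carries 0.14 e on H5 at the reactant end of the path and 0.14 e on H5 at the transition state.

How far have the two bonds to hydrogen come? H5-C3 stands at 47% of its change in bond order, and H5-C5 stands at 52% of its change in bond order. The two forming and breaking bonds have made 49% of their change in bond order on average. On the look of the transition state, the blind forecast that the transition state would be late does not hold: the saddle point is central.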